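In `[CH2:9]=[S+:4][O-:2].C=CC(=O)[CH:5]=[CH2:6]>>C=CC(=O)[C@@H:5]1[CH2:9][S:4][O:2][CH2:6]1`, a carbonyl group sits on C5, its neighbour C6 is a terminal methylene carbon, and S4 stands between C9 and O2. The step drawn here, read from left to right, is a 1,3-dipolar cycloaddition of a sulfine (a thiocarbonyl oxide) to an alkene. The molecule `[CH2:9]=[S+:4][O-:2]` carries a formal positive charge on S4 and a formal negative charge on O2, and its methylene end C9 is doubly bonded to S4. The molecule `C=CC(=O)[CH:5]=[CH2:6]` is divinyl ketone: its carbonyl carbon holds two vinyl groups, and the double bond between C5 and C6 belongs to one of them. Two bonds form: C9-C5 joins the methylene end of the sulfine to the carbon that bears the carbonyl group, and O2-C6 joins the oxygen to the terminal carbon. C9-S4 drops to a single bond, and so does C5-C6. The product has a new five-membered ring and no formal charges, and C5 now bears one hydrogen, the acyl group, C9 and C6. In this class two molecules meet at the saddle point; level, geometries and harmonic frequencies: B3LYP-D3(BJ)/def2-SVP; ideal gases, 298.15 K, 1 atm each; barriers count from the separated molecules. Three terms lead from the electronic barrier to the free energy of activation: zero-point energy, thermal enthalpy, and minus the temperature times the entropy, each as a change. The electronic barrier of this step, 4.3 kcal/mol, becomes 18.3 kcal/mol in free energy: the correction amounts to +14.0 kcal/mol. +13.1 kcal/mol is the entropy term by itself: where two molecules moved and turned freely, one unit does so at the saddle point, and the rest has become vibration. The class is counted over 491 steps: their median correction is +14.9 kcal/mol, and four in five of them fall between +14.0 kcal/mol and +15.8 kcal/mol; the step told here lies at the lower end of that range. The rule to carry over: electronic barrier plus 14.9 kcal/mol gives the barrier in free energy, within 0.9 kcal/mol for at least four in five counted steps. Here: 19.2 kcal/mol by the sum, 18.3 kcal/mol by the calculation: 0.9 kcal/mol apart, inside the margin. The def2-SVP basis is too small for the bonds of oxidised sulfur. B3LYP-D3(BJ)/def2-SVP puts this step's electronic barrier too low: on the same geometries ωB97M-V/def2-TZVP gives 15.2 kcal/mol.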